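Two bonds to make in `C=C[C:2]#[N+:9][O-:4].c1coc([C:5]#[N:6])n1>>C=C[c:2]1[n:9][o:4][c:5](-c2ncco2)[n:6]1`: C2-N6 and O4-C5. The atom pairs C2-N9, N6-C5 and N9-O4 stay bonded on both sides of the arrow.

The step drawn here, read from left to right, is a 1,3-dipolar cycloaddition of a nitrile oxide to a nitrile.

The nitrile oxide `C=C[C:2]#[N+:9][O-:4]` is a short chain: a vinyl group on C2, C2 triple-bonded to N9, and N9 bonded to O4. As drawn, N9 carries the formal positive charge and O4 the formal negative charge. The nitrile `c1coc([C:5]#[N:6])n1` has its cyano group, C5 and N6, on an oxazole ring, a five-membered ring of one oxygen, one nitrogen and three carbons. C5 is attached to the ring carbon lying between that oxygen and that nitrogen. The two remaining ring carbons are bonded to each other and carry one hydrogen each. N6 is the terminal atom of the cyano group and is bonded to C5 alone.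

So the two ends of the nitrile oxide, C2 and O4, pair up with the two atoms of the cyano group: C2 with N6, O4 with C5. The product `C=C[c:2]1[n:9][o:4][c:5](-c2ncco2)[n:6]1` holds a new five-membered ring, running through C2, N9, O4, C5 and N6 and closing back on C2, and it is neutral at every atom as drawn. C2 now bears the vinyl group and C5 bears the oxazole ring, while N9 and N6 carry ring bonds alone. The vinyl double bond and the oxazole ring are drawn alike on both sides.

Geometries from B3LYP-D3(BJ)/def2-SVP; on them electronic energies in the gas phase, barriers from the separated molecules. Between B3LYP-D3(BJ)/def2-SVP and B3LYP-D3(BJ)/def2-TZVP this step's barrier moves by +2.5 kcal/mol: from 9.1 kcal/mol to 11.6 kcal/mol. That move has a median of +2.6 kcal/mol in its class (63 steps computed alike) and runs from +1.9 kcal/mol to +3.4 kcal/mol in eight of ten: this step lies inside that span. In eight of ten or more of these steps the class's median, added to the barrier at B3LYP-D3(BJ)/def2-SVP, gave the barrier at B3LYP-D3(BJ)/def2-TZVP to within 0.8 kcal/mol: on a next step of the class computed alike allow for that much. For this step too the sum came within the allowance: 11.7 kcal/mol, 0.1 kcal/mol from its barrier at B3LYP-D3(BJ)/def2-TZVP; with nothing added the two barriers lie 2.5 kcal/mol apart; this step is itself among the 63 steps counted.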